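Reading the drawing: `[O-:9][C:7](=O)[C@H](C[C@@H]1C[C@H](CC1)N)c1ncn(c1)CC.C[CH2:8][Br:2]>>c1nc([C@H]([C:7]([O:9][CH2:8]C)=O)C[C@H]2CC[C@@H](C2)N)cn1CC.[Br-:2]`. O9 is one of the two oxygens on C7, the carboxylate carbon, and it bears the negative charge as drawn. C7 sits on a methine carbon that carries the ethyl-bearing ring with two nitrogens and a methylene link to the amine-bearing carbocycle. C8 is the methylene carbon of the bromoethane, with Br2 and a methyl group on it. O9-C8 forms and C8-Br2 breaks. The change drawn is a displacement of halide from an alkyl halide by a carboxylate.

The forecaster pictured back-side attack of O9 on C8 with bromide leaving opposite. The forecaster reasoned that the carboxylate would be a weak nucleophile with its charge shared over two oxygens. It thought the primary amine and the alkyl framework would stabilise the anion further. It expected weak contacts between the carboxylate and the bromoethane hydrogens to hold the two partners, and it argued that all of this would raise the barrier. The methyl group on C8 should add to that barrier as well. The forecaster assumed that bromide would be a good leaving group and that the step would be exothermic. It argued that the free-energy barrier would exceed the electronic one because the ordered transition state would cost soft modes. The forecaster concluded that the transition state should be somewhat early to central. It expected C8-Br2 to be stretched there and O9-C8 to be long.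

For the bonds themselves, charges and Wiberg bond orders are those of GFN2-xTB. The bromoethane in the computation returns a C8-Br2 length of 1.98 Å at the path's reactant end. The saddle point shows O9-C8 at 2.07 Å and C8-Br2 at 2.45 Å at the saddle point. The computed structure shows O9-C8 with a bond order of 0.31 and C8-Br2 with a bond order of 0.52. On the forming bond, the forecast of 2.02 Å for O9-C8 is 0.05 Å shorter than the calculated value. The forecast of 2.36 Å for C8-Br2 is 0.09 Å shorter than the calculated value. In the ester product the calculation places O9-C8 at 1.46 Å at the path's end.

Which partner gives electrons? The substrate has given up charge at the transition state, and the bromoethane has taken up charge at the transition state.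

What is the barrier? Both energies and geometries were computed with OrbMol v2 (a neural network potential). Barriers count from the complex of the two partners, in gas-phase free energy (298 K, 1 atm, low modes treated after Grimme), except where stated. The calculation puts the step at a barrier of 14.6 kcal/mol. The blind forecast of 18.0 kcal/mol for the barrier lies 3.4 kcal/mol over the calculated value. A single initial conformer underlies the barrier. The potential stands in for ωB97M-V in def2-TZVPD.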